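`C[CH:6](O)[NH:7][NH:8]N`

Look at the ring in which everything happens: at the saddle point the reacting atoms H8, N8, N7, C6 and H6 form a ring of five atoms. Let us see where that ring comes from. The starting molecule is `C[CH:6](O)[NH:7][NH:8]N`. C6 carries a methyl group, a hydroxyl group, the hydrogen H6 and the nitrogen N7. N7 is bonded to N8, and N8 carries H8 and a terminal amino group. What has to change? C6-H6 breaks, N8-H8 breaks, and H6-H8 forms, so the two hydrogens leave as `[H][H]`. What stays behind is `C[C-:6](O)/[NH+:7]=[N:8]/N`, drawn with a negative formal charge on C6, a positive one on N7 and a double bond between N7 and N8.

Now you can put the questions. How high is the climb to this saddle point? And how much does the number move when the same structures are handed to another level of theory? Before any energy, note the convention: what follows is electronic energy at B3LYP-D3(BJ)/def2-SVP in the gas phase wherever nothing else is named, with each barrier counted from the minimum at the reactant end of the path. On its own geometries the calculation gives a 59.9 kcal/mol barrier in electronic energy above the minimum at the reactant end of the path at B3LYP-D3(BJ)/def2-SVP in the gas phase.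

Take the other levels one functional after another. For the parent functional the calculation gives a 61.4 kcal/mol barrier in electronic energy above the minimum at the reactant end of the path at B3LYP/def2-SVP//B3LYP-D3(BJ)/def2-SVP in the gas phase. Next in line, it gives a 70.1 kcal/mol barrier in electronic energy above the minimum at the reactant end of the path at M06-2X/def2-TZVP//B3LYP-D3(BJ)/def2-SVP in the gas phase. For the last functional it gives a 69.1 kcal/mol barrier in electronic energy above the minimum at the reactant end of the path at ωB97M-V/def2-TZVP//B3LYP-D3(BJ)/def2-SVP in the gas phase.

What about the energy of the step as a whole? At the geometry's own level the calculation gives a reaction energy of 46.9 kcal/mol in electronic energy between the minima at the two ends of the path at B3LYP-D3(BJ)/def2-SVP in the gas phase. The parent functional yields a reaction energy of 46.6 kcal/mol in electronic energy between the minima at the two ends of the path at B3LYP/def2-SVP//B3LYP-D3(BJ)/def2-SVP in the gas phase. After that you find a reaction energy of 52.9 kcal/mol in electronic energy between the minima at the two ends of the path at M06-2X/def2-TZVP//B3LYP-D3(BJ)/def2-SVP in the gas phase. The list closes with a reaction energy of 53.8 kcal/mol in electronic energy between the minima at the two ends of the path at ωB97M-V/def2-TZVP//B3LYP-D3(BJ)/def2-SVP in the gas phase.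

Now set each barrier against that of the geometry's own level, in the same order. By the calculation, going from B3LYP-D3(BJ)/def2-SVP to B3LYP/def2-SVP//B3LYP-D3(BJ)/def2-SVP, in electronic energy in the gas phase, raises the barrier, counted from the minimum at the reactant end of the path, by 1.5 kcal/mol. Likewise, going from B3LYP-D3(BJ)/def2-SVP to M06-2X/def2-TZVP//B3LYP-D3(BJ)/def2-SVP, in electronic energy in the gas phase, raises the barrier, counted from the minimum at the reactant end of the path, by 10.2 kcal/mol. And finally, going from B3LYP-D3(BJ)/def2-SVP to ωB97M-V/def2-TZVP//B3LYP-D3(BJ)/def2-SVP, in electronic energy in the gas phase, raises the barrier, counted from the minimum at the reactant end of the path, by 9.2 kcal/mol.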